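`C[C:2]1=[CH:1][S:6][C@H:8]1c1cccnc1>>C/[C:2]([CH:1]=[S:6])=[CH:8]\c1cccnc1`

`C[C:2]1=[CH:1][S:6][C@H:8]1C1OCCO1>>C/[C:2]([CH:1]=[S:6])=[CH:8]\C1OCCO1`

The pair shown is made of two reactions of a single class: from left to right as drawn, a four-electron ring opening of a 2H-thiete each time.

One group separates the two reactions: the 3-pyridyl member bears a 3-pyridyl group on C8, the 1,3-dioxolan-2-yl member a 1,3-dioxolan-2-yl group. The 3-pyridyl group is a six-membered ring with one nitrogen atom, joined through a ring carbon; the 1,3-dioxolan-2-yl group is a saturated five-membered ring with two oxygen atoms, joined through the carbon between them. On the left-hand side of each reaction stands a four-membered ring of three carbon atoms and one sulfur atom. Its atoms run from C1 to C2, on to C8 and S6, and back to C1, with a double bond between C1 and C2. On the right-hand side stands an open chain with the sulfur at its end. S6-C8 breaks in both reactions, and the ring is gone. C1-C2 drops to a single bond, S6-C1 rises to a double bond, and C2-C8 rises to a double bond. C8 is one of the atoms whose bonds change: the group sits on a ring carbon on the left-hand side and on a carbon of the new double bond on the right-hand side.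

At neither level is a structure relaxed again: reactants and products stand as optimised at B3LYP-D3(BJ)/def2-SVP; two reaction energies within 1.0 kcal/mol of each other are too close to call; otherwise the more negative one is named as the lower; either member's reaction energy is a difference between the reactant and the product, each at its lowest located minimum: right-hand side less left-hand side; gas phase and electronic energy are common to the four reaction energies. At B3LYP/def2-SVP the 3-pyridyl member shows a reaction energy of -11.1 kcal/mol, the 1,3-dioxolan-2-yl member one of -4.8 kcal/mol; the 3-pyridyl member's reaction energy is the lower of the two, by 6.3 kcal/mol. Taken at B3LYP-D3(BJ)/def2-SVP, the reaction energy is -10.2 kcal/mol in the 3-pyridyl member's case and -4.7 kcal/mol in the 1,3-dioxolan-2-yl member's: the 3-pyridyl member is lower in reaction energy by 5.5 kcal/mol. Subtracting the 3-pyridyl member's reaction energy from the 1,3-dioxolan-2-yl member's gives the energy of a formal exchange: the 1,3-dioxolan-2-yl member's reaction forwards, the 3-pyridyl member's backwards. The shifts from B3LYP/def2-SVP to B3LYP-D3(BJ)/def2-SVP are +0.9 kcal/mol (the 3-pyridyl member) and +0.1 kcal/mol (the 1,3-dioxolan-2-yl member): the difference goes from +6.3 kcal/mol to +5.5 kcal/mol, a change of 0.8 kcal/mol. For 54 pairs from 45 reactions of the class, 0.5 kcal/mol is the median size of a difference's change, 1.0 kcal/mol that of a reaction energy's shift; in eight pairs out of ten the change is 0.7 kcal/mol or less; of 37 pairs with a lower member at B3LYP/def2-SVP, that member is still the lower at B3LYP-D3(BJ)/def2-SVP in 36, the other one in none, and the call is too close in 1; this pair was itself counted. If the pair is a new one of this class, take the difference at B3LYP-D3(BJ)/def2-SVP to be its value at B3LYP/def2-SVP: within 0.7 kcal/mol of that value eight times out of ten; of the 37 ranked pairs the ranking survives in 36; the 0.5 kcal/mol of a difference compares with 1.0 kcal/mol for a reaction energy on its own: at least double; the accuracy of either level is not what these counts test. In this pair the difference changes by 0.8 kcal/mol, outside the rule's 0.7 kcal/mol; at B3LYP/def2-SVP as at B3LYP-D3(BJ)/def2-SVP, the lower reaction energy belongs to the 3-pyridyl member.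

How often such an estimate holds was counted on some computed cases of the class; for further cases it may hold less often.

With the geometries unchanged, a better level, ωB97M-V/def2-TZVP, gives reaction energies of -2.6 kcal/mol for the 3-pyridyl member and +1.2 kcal/mol for the 1,3-dioxolan-2-yl member.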